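Question: in the step `C/[CH:5]=[NH+:8]\[C-:3](C)O.O[CH2:9]O>>C[CH2:5][NH:8][C:3](C)(O)[CH:9](O)O`, which bonds change between the named atoms, how high is the barrier, and what margin belongs to a further step with the same bond changes? As drawn, C5 bears a methyl group and one hydrogen, C3 bears a methyl group and a hydroxyl group, and C9 bears two hydroxyl groups, H9 and one further hydrogen. In this step a carbon-carbon bond forms, a carbon-hydrogen bond forms, a carbon-hydrogen bond breaks and a carbon-nitrogen double bond becomes a single bond; the steps of its class, steps that start from two molecules, taken from a public data set and computed anew, all share this pattern of bonds between the same elements. In the steps of one class the same bonds change and the same ones share an atom; the members have at most 10 non-hydrogen atoms.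

The reactant `C/[CH:5]=[NH+:8]\[C-:3](C)O` is an open molecule built on the three-atom chain C5, N8, C3. C5 is doubly bonded to N8, N8 carries a hydrogen and the formal positive charge, and C3, singly bonded to N8, carries the formal negative charge, which leaves the molecule neutral overall. Its partner `O[CH2:9]O` is methanediol, and C9 is its only carbon. Two bonds form and one breaks. At C3, the carbon with the formal negative charge, the new bond C3-C9 forms. At the other end of the chain, C5-H9 forms, and C9-H9 breaks in the same step. The product `C[CH2:5][NH:8][C:3](C)(O)[CH:9](O)O` carries no formal charge. In it C3 bears its methyl and hydroxyl groups, N8 and C9; C5 bears a methyl group, N8 and two hydrogens, one of them the former H9; C9 bears a single hydrogen beside its two hydroxyl groups and C3; and N8 is an amine nitrogen with single bonds to C3 and C5.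

In this class two molecules meet at the saddle point; level, geometries and harmonic frequencies: B3LYP-D3(BJ)/def2-SVP; ideal gases, 298.15 K, 1 atm each; barriers count from the separated molecules. Zero-point energy, thermal enthalpy and entropy all change on the way up; the first two changes, and minus the temperature times the third, make the electronic barrier a free energy of activation. A correction of +11.7 kcal/mol leads from this step's barrier of 16.7 kcal/mol in electronic energy to 28.4 kcal/mol in free energy. Taken alone the entropy term amounts to +13.5 kcal/mol; joining two freely moving molecules into one unit at the saddle point trades translation and rotation for vibration. Over 64 counted steps of the class: a median correction of +9.7 kcal/mol, +8.0 kcal/mol to +11.4 kcal/mol for four in five; this step's correction lies over that range. For a further step of the class: its electronic barrier plus 9.7 kcal/mol, margin 1.7 kcal/mol: enough in at least four of five counted steps. On this step the rule predicts 26.4 kcal/mol, the calculation finds 28.4 kcal/mol, 2.0 kcal/mol away, outside the margin.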